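What do the drawn structures show? The methyl member is `C/[C:6](N)=[C:2](/C)[CH2:3][CH:5]=O` and the amino member is `C/[C:6](N)=[C:2](/N)[CH2:3][CH:5]=O`. In each reactant the formyl carbon C5 is bonded to the methylene carbon C3, C3 is bonded to C2, and C2 is doubly bonded to C6, which bears a methyl group and an amino group. In each product, `C[C@@:6](N)([CH:5]=O)[C:2](C)=[CH2:3]` and `C[C@:6](N)([CH:5]=O)[C:2](N)=[CH2:3]`, C5 stands on C6. Between the two pictures C6-C5 forms and C3-C5 breaks, C6-C2 drops to a single bond and C3-C2 rises to a double bond. The four reacting atoms make a four-membered ring at the saddle point.

Where does the one change sit? It is the group on C2, a methyl group in one member and an amino group in the other. C2 is the middle carbon of the three-carbon unit. It is bonded to both C3 and C6, and it takes part in neither the forming nor the breaking bond to C5.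

What would one expect from the structures alone? The forecaster reasoned that C2 at the saddle point is giving up one double bond while taking on the other. It thought that a nitrogen lone pair on C2 could feed into that carbon in a way a methyl group could not. The forecaster argued that the new double bond in the amino product would be stabilised by the nitrogen next to it, and that this help would be felt at the saddle point too. The two groups were expected to differ little in size. The amino member should therefore have the lower barrier, and the forecaster judged that the effect would be diluted since the group sits on the middle carbon.

How high are the two barriers? For all that comes next, the level is B3LYP-D3/TZVP in the gas phase and the energies are given in electronic energy, unless something else is named; a barrier is counted from the reactant as the data set optimised it on its own. The energies are the RGD1 data set's own, at B3LYP-D3/TZVP; the set assigned each saddle point to its reaction with a trained classifier and reports no path followed from any of them at a DFT level; bond orders and charges are ours, at B3LYP-D3(BJ)/def2-SVP on the data set's geometries. On which member lies below the other: the blind forecast that the amino member would have the lower barrier holds: the barrier in electronic energy at B3LYP-D3/TZVP in the gas phase (above the reactant as the data set optimised it on its own) for the amino member, 45.0 kcal/mol, is lower than that for the methyl member, 61.9 kcal/mol. The calculation gives the difference directly: the barrier in electronic energy at B3LYP-D3/TZVP in the gas phase (above the reactant as the data set optimised it on its own) of the amino member lies 16.9 kcal/mol below that of the methyl member. On the size of that gap: the blind forecast of 3.0 kcal/mol for the gap by which the amino member would lie below the other, both barriers taken in electronic energy at B3LYP-D3/TZVP in the gas phase (above the reactant as the data set optimised it on its own), came out 13.9 kcal/mol too small.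

Where does each step come out in energy? According to the calculation, the reaction energy in electronic energy at B3LYP-D3/TZVP in the gas phase (between the molecules of the two sides, each as the data set optimised it on its own) for the methyl member, 6.2 kcal/mol, is higher than that for the amino member, 2.9 kcal/mol.

How far have the bonds to C5 changed at each saddle point? Here bond orders are Wiberg bond orders in the IAO basis, at B3LYP-D3(BJ)/def2-SVP on the data set's geometries. Averaged over the two bonds, the mean share of their change in bond order that the two forming and breaking bonds have made at the transition state of the methyl member, 50%, and that at the transition state of the amino member, 50%, are about the same, and the transition state is central in both members.

What about the forming bond by itself? The calculation finds that the share of its change in bond order that C6-C5 has made at the transition state of the amino member, 63%, is larger than that at the transition state of the methyl member, 46%.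

What about the breaking bond? There the share of its change in bond order that C3-C5 has made at the transition state of the amino member, 37%, is smaller than that at the transition state of the methyl member, 54%. Within the amino member, C6-C5 is further along than C3-C5 at the transition state of the amino member.

How evenly do the bonds change? The calculation finds that the synchronicity at the transition state of the methyl member, 0.92, is larger than that at the transition state of the amino member, 0.74.

Which share of bond change goes with the lower barrier in this pair?

In this pair the lower barrier in electronic energy at B3LYP-D3/TZVP in the gas phase goes with the larger share of its change in bond order that C6-C5 has made at the transition state.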